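Student: How does a five-membered ring turn into a three-membered one in a single step, and what happens to the bonds on the way?

Tutor: Begin at the reactant end of the path, with every bond of the reactant in place: `C[C:7]1=[CH:8][CH:3](O)[C:1](=O)C1`. It is a ring of five carbons. C1 is the carbonyl carbon. On one side it is bonded to C3, the carbon that bears the hydroxyl group, and on the other side to a methylene group. C3 is bonded to C8, and C8 is doubly bonded to C7, the carbon that bears the methyl group. C7 is joined to the same methylene group, and that closes the ring.

Now read the product, `C[C:7]1(/[CH:8]=[CH:3]/O)C[C:1]1=O`. C1, the methylene carbon and C7 make up a ring of three carbons, and C1 is still a carbonyl carbon. C8 and C3 have become a side chain on C7, with the hydroxyl group still on C3. Four bonds change between the two drawings. C1-C7 forms. C3-C1 breaks. C3-C8 rises to a double bond. C7-C8 drops to a single bond. The four reacting atoms C1, C3, C8 and C7 form a ring of four atoms in the transition state.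

The drawings leave three things open. Do the closing of C1-C7 and the breaking of C3-C1 go together, or one after the other? Where on the path does the transition state lie? How high is the barrier?

Two conventions come in here. For the energies, unless something else is named, an energy here is an electronic energy at B3LYP-D3(BJ)/def2-SVP in the gas phase, and a barrier is counted from the minimum at the reactant end of the path. For the bonds, the bond orders are of Wiberg's kind, in the IAO basis and the charges are IAO charges.

Look at the two bonds to C1 near the start of the stretch: the calculation gives that at 1% of the stretch of the path in which the bonds change the electronic energy at B3LYP-D3(BJ)/def2-SVP in the gas phase is 14.6 kcal/mol above the minimum at the reactant end of the path, with C1-C7 at 2.23 Å (bond order 0.05), C3-C1 at 1.59 Å (0.88).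

Next, go to the top of the path and look at the same two distances. According to the calculation, the transition state lies at 78% of the stretch of the path in which the bonds change. There, at 78% of the stretch of the path in which the bonds change the electronic energy at B3LYP-D3(BJ)/def2-SVP in the gas phase is 67.5 kcal/mol above the minimum at the reactant end of the path, with C1-C7 at 1.84 Å (bond order 0.46), C3-C1 at 2.41 Å (0.22).

That point also holds the answer on the height. The calculation gives a barrier of 67.5 kcal/mol in electronic energy above the minimum at the reactant end of the path at B3LYP-D3(BJ)/def2-SVP in the gas phase. On the same geometries, the second method gives a barrier of 73.1 kcal/mol in electronic energy above the minimum at the reactant end of the path at ωB97M-V/def2-TZVP//B3LYP-D3(BJ)/def2-SVP in the gas phase.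

What remains is the product end, where the three-membered ring and the side chain are to be looked at: the calculation gives that at 99% of the stretch of the path in which the bonds change the electronic energy at B3LYP-D3(BJ)/def2-SVP in the gas phase is 49.9 kcal/mol above the minimum at the reactant end of the path, with C1-C7 at 1.52 Å (bond order 0.86), C3-C1 at 2.64 Å (0.06).

As for the sequence of the two bonds to C1, the calculation finds that along the path C1-C7 lags behind C3-C1.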